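Here is the problem as it is set. We have the step `N[CH:9](C[C:8](=O)[NH2:6])[OH:5]>>N[C:9](C[CH:8]=O)=[O:5].[NH3:6]`, in which the reactant `NC(=O)CC(N)O` gives `NC(=O)CC=O` and `N`. How high is the barrier, and where does the transition state stand between the two sides? On the convention for the answer: the level is B3LYP-D3/TZVP in the gas phase and the energies are given in electronic energy, unless something else is named; a barrier is counted from the reactant as the data set optimised it on its own. The energies are the RGD1 data set's own, at B3LYP-D3/TZVP; the set assigned the saddle point to this reaction with a trained classifier and reports no path followed from it at a DFT level; bond orders and charges are ours, at B3LYP-D3(BJ)/def2-SVP on the data set's geometries.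

Let us read the structures. C9 carries an amino group, the hydroxyl oxygen O5, the hydrogen H9 and a methylene group. That methylene group joins C9 to C8, which is the carbon of a primary amide with N6 as its nitrogen. Between reactant and products, C9-H9 breaks and C8-H9 forms. O5-H5 breaks and N6-H5 forms. C8-N6 breaks, which sets ammonia loose. C9-O5 rises to a double bond. Counting round H9, C9, O5, H5, N6 and C8, we get a ring of six reacting atoms, and the methylene group is no member of it.

What would one expect for the barrier? The forecaster reasoned that C9 should give up H9 as a hydride readily, since the lone pairs on its oxygen and nitrogen neighbours would push on the breaking bond. The forecaster judged the receiving side to be poor, because an amide carbon stabilised by its own nitrogen should resist hydride attack. It reasoned that the amino group would be a reluctant leaving group until its proton arrives. On this reasoning a barrier above those of ordinary carbonyl hydride shifts was expected.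

For this case the calculation gives a 62.5 kcal/mol barrier in electronic energy at B3LYP-D3/TZVP in the gas phase (above the reactant as the data set optimised it on its own). On that estimate: the blind forecast of 48.0 kcal/mol for the barrier in electronic energy at B3LYP-D3/TZVP in the gas phase (above the reactant as the data set optimised it on its own) came out 14.5 kcal/mol too low. The two sides are separated by a reaction energy of 7.2 kcal/mol in electronic energy at B3LYP-D3/TZVP in the gas phase (between the molecules of the two sides, each as the data set optimised it on its own). For the back reaction the calculation gives a reverse barrier of 55.3 kcal/mol in electronic energy at B3LYP-D3/TZVP in the gas phase (above the separate products, each as the data set optimised it on its own).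

Now the geometry of the saddle point. The forecaster pictured H9 roughly equally shared between C9 and C8, so that C9-H9 should be stretched yet still clearly bonding. The forecaster expected C8-N6 to be considerably elongated yet unsevered. The calculated saddle point shows lengths of 1.43 Å for C8-H9 and 1.70 Å for N6-H5 and 1.68 Å for C9-H9 and 1.02 Å for O5-H5 and 1.51 Å for C8-N6 at the transition state. On the hydride donor bond: the forecast of 1.35 Å for C9-H9 came out 0.33 Å too short. On the bond to the leaving nitrogen: the forecast of 2.00 Å for C8-N6 came out 0.49 Å too long.

How far has each bond come? A word on the measures we use: the bond orders are of Wiberg's kind, in the IAO basis and the charges are IAO charges, at B3LYP-D3(BJ)/def2-SVP on the data set's geometries. For the hydrogen between the two carbons: C9-H9 has made 68% of its change in bond order at the transition state, and C8-H9 has made 52% of its change in bond order. For the proton between oxygen and nitrogen: O5-H5 has made 21% of its change in bond order, and N6-H5 has made 19% of its change in bond order. For the leaving group: C8-N6 has made 24% of its change in bond order. Setting the hydride transfer beside the departure of nitrogen: at the transition state, C8-N6 is less advanced than C9-H9, and at the transition state, C8-H9 is further along than C8-N6. Is H9 hydridic in this picture? The calculation gives a charge of -0.09 e on H9 at the transition state, flanked by a charge of 0.40 e on C9 and a charge of 0.35 e on C8. Over the whole ring, on average the several forming and breaking bonds stand at 37% of their change in bond order, and the calculation gives a synchronicity of 0.69 at the transition state.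

The answer: a barrier of 62.5 kcal/mol in electronic energy at B3LYP-D3/TZVP in the gas phase (above the reactant as the data set optimised it on its own); an early transition state.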